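`CC(C)C/[CH:4]=[CH:1]\[O:7][CH2:9][C:3]#[CH:5]`

An isobutyl group sits on C4 and an oxygen, O7, sits on C1, at the two ends of the carbon-carbon double bond of the starting vinyl ether, and each of these two carbons also carries one hydrogen. On the other side of O7 stands a methylene carbon, C9, and C9 is joined to C3, the inner carbon of a terminal alkyne whose outer carbon, C5, bears one hydrogen: `CC(C)C/[CH:4]=[CH:1]\[O:7][CH2:9][C:3]#[CH:5]>>CC(C)C[C@H:4]([CH:5]=[C:3]=[CH2:9])[CH:1]=[O:7]`. The step drawn here, read from left to right, is a propargyl Claisen-type [3,3]-sigmatropic rearrangement to an allene.

The reactant holds two unsaturated units, the C4-C1 double bond and the C3-C5 triple bond, linked through the chain of C1, O7, C9 and C3. Neither molecule has a ring as drawn. One bond breaks and one forms: O7-C9 breaks, and the new bond C4-C5 joins the two ends of the chain. Four further bonds change order. C1-O7 rises to a double bond, C9-C3 rises to a double bond, C4-C1 drops to a single bond, and C3-C5, a triple bond in the reactant, is a double bond in the product. At the saddle point the six reacting atoms C4, C1, O7, C9, C3 and C5 form a ring.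

The product has an aldehyde made of C1 and O7, with C1 still carrying its hydrogen, and an allene running from C5 through C3 to C9, with C9 as its methylene end. C4 now bears four different groups: a hydrogen, the isobutyl group, the aldehyde carbon C1 and the allene carbon C5. It is a stereocentre, drawn here as one configuration.

B3LYP-D3(BJ)/def2-SVP, gas phase, for energies, geometries and harmonic frequencies alike; in this class one molecule passes through the saddle point, and both barriers count from the reactant at its lowest located minimum. Added here is the change in zero-point energy, the energy that a molecule's vibrations keep even at absolute zero. This reaction's barrier: 27.2 kcal/mol in electronic energy, 25.6 kcal/mol with zero-point energy; the correction is -1.6 kcal/mol. Over 177 counted reactions of the class: a median of -1.8 kcal/mol, -2.0 kcal/mol to -1.1 kcal/mol for four in five. What to try on a further reaction of the class: take off 1.8 kcal/mol, allow a margin of 0.7 kcal/mol; at least four cases in five stayed inside that. Here: 27.2 kcal/mol less 1.8 kcal/mol leaves 25.4 kcal/mol, against 25.6 kcal/mol computed: 0.2 kcal/mol apart, inside the margin.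

How often such an estimate holds was counted on some computed cases of the class; for further cases it may hold less often.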